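Exam question: for the step `C[B:8](C)[CH2:1]/[CH:2]=[CH:4]/c1ccc(C#N)cc1>>C[B:8](C)[C@@H:4](c1ccc(C#N)cc1)[CH:2]=[CH2:1]`, how high is the barrier, and how far does that number differ from one level of theory to another?

B8-C4 has to form and B8-C1 has to break. Boron keeps its two methyl groups in both structures. In the reactant B8 sits on C1, the methylene end of the three-carbon chain C1, C2, C4; in the product it sits on C4, the carbon that carries the benzene ring with its cyano group. Within the chain, C1-C2 rises to a double bond and C2-C4 drops to a single bond. The step drawn here, read from left to right, is a 1,3-borotropic shift of an allylboron compound.

The saddle point and the minima on both sides were optimised at B3LYP-D3(BJ)/def2-SVP, and every other level in this answer is a single point on those geometries. Three questions are open. How high is the barrier on these geometries? What reaction energy separates the two sides? How far does each single-point level lie from the number of the geometry's own level?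

Unless something else is named, an energy here is an electronic energy at B3LYP-D3(BJ)/def2-SVP in the gas phase, and a barrier is counted from the reactant at its lowest located minimum. For the climb from the reactant, the calculation gives a barrier in electronic energy above the reactant at its lowest located minimum at B3LYP-D3(BJ)/def2-SVP in the gas phase that comes to 16.2 kcal/mol. Between the two sides it places a reaction energy of 5.9 kcal/mol in electronic energy between the separate, relaxed molecules of the two sides at B3LYP-D3(BJ)/def2-SVP in the gas phase.

Three of the single-point levels share one functional and differ in basis set, so they come next, one basis set after another. What does the first of them give? The computed climb is a barrier in electronic energy above the reactant at its lowest located minimum at M06-2X/6-31G(d)//B3LYP-D3(BJ)/def2-SVP in the gas phase that comes to 10.8 kcal/mol. The two sides are separated by a reaction energy of 5.2 kcal/mol in electronic energy between the separate, relaxed molecules of the two sides at M06-2X/6-31G(d)//B3LYP-D3(BJ)/def2-SVP in the gas phase. Set against B3LYP-D3(BJ)/def2-SVP, M06-2X/6-31G(d)//B3LYP-D3(BJ)/def2-SVP lowers the barrier, counted from the reactant at its lowest located minimum, by 5.4 kcal/mol, both in electronic energy in the gas phase.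

The second basis set brings a barrier in electronic energy above the reactant at its lowest located minimum at M06-2X/6-311+G(d,p)//B3LYP-D3(BJ)/def2-SVP in the gas phase that comes to 12.0 kcal/mol. For the two sides there is a reaction energy of 4.4 kcal/mol in electronic energy between the separate, relaxed molecules of the two sides at M06-2X/6-311+G(d,p)//B3LYP-D3(BJ)/def2-SVP in the gas phase. Set against B3LYP-D3(BJ)/def2-SVP, M06-2X/6-311+G(d,p)//B3LYP-D3(BJ)/def2-SVP lowers the barrier, counted from the reactant at its lowest located minimum, by 4.1 kcal/mol, both in electronic energy in the gas phase.

The third basis set brings a barrier in electronic energy above the reactant at its lowest located minimum at M06-2X/def2-TZVP//B3LYP-D3(BJ)/def2-SVP in the gas phase that comes to 12.0 kcal/mol. Its entry for the two sides is a reaction energy of 5.0 kcal/mol in electronic energy between the separate, relaxed molecules of the two sides at M06-2X/def2-TZVP//B3LYP-D3(BJ)/def2-SVP in the gas phase. Set against B3LYP-D3(BJ)/def2-SVP, M06-2X/def2-TZVP//B3LYP-D3(BJ)/def2-SVP lowers the barrier, counted from the reactant at its lowest located minimum, by 4.2 kcal/mol, both in electronic energy in the gas phase.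

Now another functional, on the basis set of the geometry's own level. What do the same structures give there? On the same geometries the climb comes out as a barrier in electronic energy above the reactant at its lowest located minimum at PBE0-D3(BJ)/def2-SVP//B3LYP-D3(BJ)/def2-SVP in the gas phase that comes to 11.0 kcal/mol. The two sides stand apart by a reaction energy of 6.1 kcal/mol in electronic energy between the separate, relaxed molecules of the two sides at PBE0-D3(BJ)/def2-SVP//B3LYP-D3(BJ)/def2-SVP in the gas phase. Set against B3LYP-D3(BJ)/def2-SVP, PBE0-D3(BJ)/def2-SVP//B3LYP-D3(BJ)/def2-SVP lowers the barrier, counted from the reactant at its lowest located minimum, by 5.1 kcal/mol, both in electronic energy in the gas phase.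

One functional remains, and it comes with the second basis set again. The computed climb here is a barrier in electronic energy above the reactant at its lowest located minimum at ωB97X-D/6-311+G(d,p)//B3LYP-D3(BJ)/def2-SVP in the gas phase that comes to 14.7 kcal/mol. For the two sides, on the same geometries, there is a reaction energy of 4.5 kcal/mol in electronic energy between the separate, relaxed molecules of the two sides at ωB97X-D/6-311+G(d,p)//B3LYP-D3(BJ)/def2-SVP in the gas phase. Set against B3LYP-D3(BJ)/def2-SVP, ωB97X-D/6-311+G(d,p)//B3LYP-D3(BJ)/def2-SVP lowers the barrier, counted from the reactant at its lowest located minimum, by 1.4 kcal/mol, both in electronic energy in the gas phase.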